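Notes on this step, starting from the drawing: `CO[C:9](CCCC/[CH:4]=[CH:1]/[CH:3]=[CH2:7])=[CH2:2]>>CO[C@@:9]12CCCC[C@@H:4]1[CH:1]=[CH:3][CH2:7][CH2:2]2`. C9 carries the methoxy group and is doubly bonded to C2, a bare methylene end. A chain of four methylene groups runs from C9 to C4. C4 carries one hydrogen and begins the conjugated stretch C4, C1, C3, C7, and C7 is another bare methylene end. Of the four atoms at the new bonds, only C9 has a heteroatom on it. Two bonds form: C7-C2 and C4-C9. C2-C9, C7-C3 and C1-C4 each drop to a single bond, and C3-C1 rises to a double bond. The product has two six-membered rings sharing the C4-C9 bond, with the methoxy group on the ring-fusion carbon C9.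

As drawn, from left to right, this step is an intramolecular Diels-Alder reaction.

At the saddle point the ring fusion is cis. That saddle point and the minima on both sides were optimised at B3LYP-D3(BJ)/def2-SVP, and the other levels are single points on those structures. Open questions for later me: how high is the barrier at the level of the optimisation, how far does the number differ at the two other levels in hand, and what does each give for the reaction energy?

The level is B3LYP-D3(BJ)/def2-SVP in the gas phase, the energies are given in electronic energy and a barrier is counted from the reactant at its lowest located minimum, unless something else is named.

For the climb to the saddle point, the calculation gives a barrier of 25.8 kcal/mol above the reactant at its lowest located minimum, in electronic energy at B3LYP-D3(BJ)/def2-SVP in the gas phase. For the whole step it gives a reaction energy of -34.7 kcal/mol between the reactant and the product, each at its lowest located minimum, in electronic energy at B3LYP-D3(BJ)/def2-SVP in the gas phase.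

Now the single points. The next one yields a barrier of 33.5 kcal/mol above the reactant at its lowest located minimum, in electronic energy at B3LYP/6-31G(d)//B3LYP-D3(BJ)/def2-SVP in the gas phase. The whole step there comes to a reaction energy of -28.2 kcal/mol between the reactant and the product, each at its lowest located minimum, in electronic energy at B3LYP/6-31G(d)//B3LYP-D3(BJ)/def2-SVP in the gas phase. Set against the optimisation level, the shift is plain: with B3LYP-D3(BJ)/def2-SVP as the reference, B3LYP/6-31G(d)//B3LYP-D3(BJ)/def2-SVP gives a barrier, counted from the reactant at its lowest located minimum, that is 7.7 kcal/mol higher, in electronic energy in the gas phase.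

The remaining single point yields a barrier of 31.1 kcal/mol above the reactant at its lowest located minimum, in electronic energy at M06-2X/def2-TZVP//B3LYP-D3(BJ)/def2-SVP in the gas phase. The whole step there comes to a reaction energy of -35.2 kcal/mol between the reactant and the product, each at its lowest located minimum, in electronic energy at M06-2X/def2-TZVP//B3LYP-D3(BJ)/def2-SVP in the gas phase. One more shift to write down: with B3LYP-D3(BJ)/def2-SVP as the reference, M06-2X/def2-TZVP//B3LYP-D3(BJ)/def2-SVP gives a barrier, counted from the reactant at its lowest located minimum, that is 5.3 kcal/mol higher, in electronic energy in the gas phase.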